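Bonds to make and break in `C1C[C:3](=[O+:4][O-:1])C1.CCOC(=O)C[SH:5]>>CCOC(=O)C[S:5][C:3]1([O:4][OH:1])CCC1`: C3-S5 forms, O1-H5 forms, S5-H5 breaks. C3-O4 drops to a single bond. Read the two partners separately. In `[O-:1][O+:4]=[C:3]1CCC1`, ring carbon C3 carries O4 and O4 carries the terminal oxygen O1. In `CCOC(=O)C[SH:5]`, S5 holds H5 and a methylene carbon. Sulfur attacks C3, and H5 has to travel from S5 to O1.

Now the one change. The ethoxycarbonyl member has `CCOC(=O)C[SH:5]` as the sulfur partner, and the 2-fluorophenyl member has `Fc1ccccc1C[SH:5]`. The other partner stays identical. The varied group hangs on the methylene carbon, and that methylene carbon is what lies between the group and S5. The group therefore stands on no atom that gains or loses a bond, but on a direct neighbour of one. In the 2-fluorophenyl group, the fluorine sits on the ring carbon beside the one holding the methylene.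

Open questions. What does this swap do to the barrier? What happens at the transition state, in the bonds around S5 and in the path of H5? And where does the step end?

Barrier comes up now. Unless the sentence names something else, read every energy as electronic energy at ωB97M-V/def2-TZVP on geometries from B3LYP-D3(BJ)/def2-SVP in the gas phase and every barrier as measured from the separated molecules. Across the pair, going from the 2-fluorophenyl member to the ethoxycarbonyl member lowers the barrier in electronic energy above the separated molecules at ωB97M-V/def2-TZVP//B3LYP-D3(BJ)/def2-SVP in the gas phase by 1.3 kcal/mol, from -8.0 kcal/mol to -9.3 kcal/mol.

On to the transition states, with S5 as the reacting atom closest to the swap. The bond orders are of Wiberg's kind, in the IAO basis and the charges are IAO charges, at B3LYP-D3(BJ)/def2-SVP. How do the two bonds at sulfur stand against each other, S5-H5 and C3-S5? For this pair of bonds, at the transition state of the ethoxycarbonyl member, S5-H5 and C3-S5 are about equally far along.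

Next the transfer of H5, with S5-H5 set against O1-H5 in each member. At the transition state of the ethoxycarbonyl member, O1-H5 and S5-H5 are about equally far along, and O1-H5 and S5-H5 are about equally far along at the transition state of the 2-fluorophenyl member.

Where on the path does the saddle point sit? The transition state is early in both members.

Now the members side by side, bond by bond and atom by atom: the two members are about the same in the share of its change in bond order that C3-S5 has made, the share of its change in bond order that O1-H5 has made, the share of its change in bond order that S5-H5 has made, the charge on C3, the charge on O1, the charge on S5 and the charge on H5, all at the transition state.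

The step ends at `CCOC(=O)C[S:5][C:3]1([O:4][OH:1])CCC1` for the ethoxycarbonyl member and `[OH:1][O:4][C:3]1([S:5]Cc2ccccc2F)CCC1` for the 2-fluorophenyl member, each with S5 and O4 on C3 and the former H5 on O1. For these two products, the reaction energy in electronic energy between the separate, relaxed molecules of the two sides at ωB97M-V/def2-TZVP//B3LYP-D3(BJ)/def2-SVP in the gas phase for the ethoxycarbonyl member, -54.3 kcal/mol, is lower than that for the 2-fluorophenyl member, -51.3 kcal/mol.

Back to the two barriers for one last reading: the barrier in electronic energy above the separated molecules at B3LYP-D3(BJ)/def2-SVP in the gas phase for the ethoxycarbonyl member, -15.8 kcal/mol, is lower than that for the 2-fluorophenyl member, -13.8 kcal/mol.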